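Here is the step as drawn: `C[SiH:6](C)[C@@H:4]1[CH:2]=[CH:1][CH:8]=[C:5]1[N+](=O)[O-]>>C[SiH:6](C)[C@H:2]1[CH:4]=[C:5]([N+](=O)[O-])[CH:8]=[CH:1]1`. The reactant has a ring of five carbons. On the left, the dimethylsilyl group sits on C4, the saturated ring carbon, and the nitro group sits on C5, its direct neighbour. C2 is the other ring neighbour of C4 and carries a hydrogen. On the right, silicon sits on C2, and the nitro group is still on C5.

As drawn, from left to right, this step is a [1,5]-sigmatropic shift of a silyl group around a cyclopentadiene ring.

The drawing gives us the bookkeeping. Si6-C2 forms and Si6-C4 breaks. C4-C5 rises to a double bond, C1-C8 rises to a double bond, C2-C1 drops to a single bond and C8-C5 drops to a single bond.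

How high should this climb be? One would expect silicon to bridge C4 and C2 at the saddle point. The forecaster reasoned that silicon is large and polarizable enough to hold that position. It thought the carbon-silicon bond weak enough to keep such a bridge close to the minimum. The nitro group should stabilise the negative charge expected on the ring there, and that should pull the climb below that of the unsubstituted ring. The forecaster reasoned that the silyl and nitro groups would press on each other on the left. Moving silicon to C2 should relieve that, and the product should then lie below the reactant.

Now we turn to the calculation. The level is ωB97M-V/def2-TZVP//B3LYP-D3(BJ)/def2-SVP in the gas phase and the energies are given in electronic energy, unless something else is named; a barrier is counted from the reactant at its lowest located minimum. The calculation finds a barrier of 11.8 kcal/mol in electronic energy above the reactant at its lowest located minimum at ωB97M-V/def2-TZVP//B3LYP-D3(BJ)/def2-SVP in the gas phase. On this climb, the blind forecast of 12.0 kcal/mol for the barrier in electronic energy above the reactant at its lowest located minimum at ωB97M-V/def2-TZVP//B3LYP-D3(BJ)/def2-SVP in the gas phase came out 0.2 kcal/mol too high, which counts as a hit.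

That is one of several numbers for one and the same saddle point, so let us walk along the kinds of energy. Next on the board we write a barrier of 11.7 kcal/mol in electronic energy with zero-point energy above the reactant at its lowest located minimum at ωB97M-V/def2-TZVP//B3LYP-D3(BJ)/def2-SVP in the gas phase. Then comes a barrier of 11.2 kcal/mol in enthalpy above the reactant at its lowest located minimum at ωB97M-V/def2-TZVP//B3LYP-D3(BJ)/def2-SVP in the gas phase. Beneath it we put a barrier of 12.8 kcal/mol in free energy (harmonic, 1 atm) above the reactant at its lowest located minimum at ωB97M-V/def2-TZVP//B3LYP-D3(BJ)/def2-SVP in the gas phase. Beside that stands a barrier of 12.4 kcal/mol in free energy (low modes after Grimme, 1 atm) above the reactant at its lowest located minimum at ωB97M-V/def2-TZVP//B3LYP-D3(BJ)/def2-SVP in the gas phase.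

The standard state of a free energy for dissolved molecules is the reference concentration at which each species is counted, by convention unit molarity and not a fixed gas pressure. On that footing the board carries a barrier of 12.8 kcal/mol in free energy (harmonic, 1 M) above the reactant at its lowest located minimum at ωB97M-V/def2-TZVP//B3LYP-D3(BJ)/def2-SVP in the gas phase and a barrier of 12.4 kcal/mol in free energy (low modes after Grimme, 1 M) above the reactant at its lowest located minimum at ωB97M-V/def2-TZVP//B3LYP-D3(BJ)/def2-SVP in the gas phase.

Now we keep the geometries and change the method. With the saddle point and the minima on both sides kept as optimised at B3LYP-D3(BJ)/def2-SVP, the barrier in electronic energy above the reactant at its lowest located minimum in the gas phase comes to 14.3 kcal/mol at B3LYP-D3(BJ)/def2-SVP, 11.6 kcal/mol at M06-2X/6-31G(d), 12.8 kcal/mol at ωB97X-D/def2-TZVP and 11.8 kcal/mol at ωB97M-V/def2-TZVP. Taking the entries in turn, set against B3LYP-D3(BJ)/def2-SVP, M06-2X/6-31G(d)//B3LYP-D3(BJ)/def2-SVP lowers the barrier, counted from the reactant at its lowest located minimum, by 2.7 kcal/mol, both in electronic energy in the gas phase. Likewise, set against B3LYP-D3(BJ)/def2-SVP, ωB97X-D/def2-TZVP//B3LYP-D3(BJ)/def2-SVP lowers the barrier, counted from the reactant at its lowest located minimum, by 1.5 kcal/mol, both in electronic energy in the gas phase.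

We add the continuum media last. Going from the gas phase to a conductor-like polarizable continuum model of acetonitrile at B3LYP-D3(BJ)/def2-SVP, in electronic energy, lowers the barrier, counted from the reactant at its lowest located minimum, by 2.1 kcal/mol. Alongside it, going from the gas phase to the SMD (solvation model based on density) continuum model of acetonitrile at B3LYP-D3(BJ)/def2-SVP, in electronic energy, lowers the barrier, counted from the reactant at its lowest located minimum, by 2.0 kcal/mol. Then going from the gas phase to a conductor-like polarizable continuum model of toluene at B3LYP-D3(BJ)/def2-SVP, in electronic energy, lowers the barrier, counted from the reactant at its lowest located minimum, by 1.1 kcal/mol. The set closes as going from the gas phase to the SMD (solvation model based on density) continuum model of toluene at B3LYP-D3(BJ)/def2-SVP, in electronic energy, moves the barrier, counted from the reactant at its lowest located minimum, by 0.9 kcal/mol, which counts as about the same.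

Where does the step lead? The path ends with a reaction energy in electronic energy between the minima at the two ends of the path at ωB97M-V/def2-TZVP//B3LYP-D3(BJ)/def2-SVP in the gas phase that comes to 0.8 kcal/mol. The board adds a reaction energy in electronic energy between the minima at the two ends of the path at B3LYP-D3(BJ)/def2-SVP in the gas phase that comes to 2.3 kcal/mol. We also note a reaction energy in electronic energy between the separate, relaxed molecules of the two sides at ωB97M-V/def2-TZVP//B3LYP-D3(BJ)/def2-SVP in the gas phase that comes to 1.0 kcal/mol. The blind forecast of -3.0 kcal/mol for the reaction energy in electronic energy between the separate, relaxed molecules of the two sides at ωB97M-V/def2-TZVP//B3LYP-D3(BJ)/def2-SVP in the gas phase came out 4.0 kcal/mol too low.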